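In `c1cncc(-c2ccc[n:6][c:9]2[N:2]=[N+:5]=[N-:1])c1>>c1cncc(-c2ccc[n:6]3[n:1][n:5][n:2][c:9]23)c1`, the azide group sits on C9, and the ring nitrogen N6 is bonded directly to C9. The step drawn here, read from left to right, is an azide-tetrazole ring closure.

What is the molecule on the left? It is a pyridine ring with two substituents on neighbouring carbons. C9 lies between N6 and the other substituted carbon, and it carries the azide chain: N2 is bonded to C9, N5 stands in the middle, and N1 is the free end. The other substituted carbon carries a second pyridine ring, joined through a carbon separated from that ring's nitrogen by one carbon. Neither C9 nor N6 bears a hydrogen. The formal charges on this side are plus on N5 and minus on N1.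

What is the molecule on the right? It has two fused rings, one six-membered and one five-membered, and they share N6 and C9. The five-membered ring runs N6, N1, N5, N2, C9; with four nitrogens and one carbon, it is a tetrazole ring. The second pyridine ring hangs on the six-membered ring. No atom on this side carries a formal charge.

Which bonds differ between the two sides? No bond breaks in the drawing. N6-N1 is the one new bond; it joins the free end of the azide chain to the ring nitrogen and closes the five-membered ring. Drawn with localised bonds, C9-N2 rises to a double bond, while N2-N5 and C9-N6 drop to single bonds. N6 has two ring bonds on the left and three on the right.

All energies are electronic energies in the gas phase; reaction energies are differences between the reactant and the product, each at its lowest located minimum; one set of geometries, optimised at B3LYP-D3(BJ)/def2-SVP, serves both levels. For this step the calculation gives a reaction energy of -1.3 kcal/mol at B3LYP-D3(BJ)/def2-SVP and of -6.0 kcal/mol at ωB97M-V/def2-TZVP; the shift is -4.7 kcal/mol. In this class, with 401 steps counted, the median shift is -5.7 kcal/mol, with eight of ten between -6.2 kcal/mol and -5.1 kcal/mol; this step, one of those counted, lies over that span. For a further step of this class, the reaction energy at ωB97M-V/def2-TZVP is estimated as the one at B3LYP-D3(BJ)/def2-SVP less 5.7 kcal/mol, give or take 0.6 kcal/mol, as far as that span reaches from the median; the margin is on the shift between the two levels alone, not on how accurate either level is. For this step the rule yields -1.3 kcal/mol less 5.7 kcal/mol, that is -7.0 kcal/mol; the value computed at ωB97M-V/def2-TZVP is -6.0 kcal/mol, 1.0 kcal/mol away, outside the margin.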